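Here is what we have on the board: `F[C:6]([CH:5]=[CH2:7])=[CH2:8].COC(=O)C[CH:3]=[O:4]>>COC(=O)C[C@H:3]1[CH2:8][C:6](F)=[CH:5][CH2:7][O:4]1`. The fluorine sits on C6, and C6 is bonded to both C5 and C8, so the two ends of the four-carbon unit are C7 and C8, with the fluorine one atom in from C8. On the other partner, C3 is the aldehyde carbon, doubly bonded to O4, and a methylene group links C3 to the ester group. Reading across the arrow, C8-C3 forms and C7-O4 forms, so a ring of six atoms closes through C3, C8, C6, C5, C7 and O4. C6-C5 rises to a double bond, while C8-C6, C5-C7 and C3-O4 each drop to a single bond.

The step drawn here, read from left to right, is a hetero-Diels-Alder reaction of a diene with a heterodienophile.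

How high is the barrier of this step? And when we quote one, which kind of energy do we mean, and from where do we count?

We need a convention before any number: unless something else is named, an energy here is an electronic energy at ωB97M-V/def2-TZVP on geometries from B3LYP-D3(BJ)/def2-SVP in the gas phase and a barrier is counted from the separated molecules. For this saddle point the calculation gives a barrier of 22.1 kcal/mol at ωB97M-V/def2-TZVP//B3LYP-D3(BJ)/def2-SVP in the gas phase, in electronic energy, above the separated molecules. Now we walk through the kinds of energy, and the next entry on the board is a barrier of 24.5 kcal/mol at ωB97M-V/def2-TZVP//B3LYP-D3(BJ)/def2-SVP in the gas phase, in electronic energy with zero-point energy, above the separated molecules. Beside it we write a barrier of 23.4 kcal/mol at ωB97M-V/def2-TZVP//B3LYP-D3(BJ)/def2-SVP in the gas phase, in enthalpy, above the separated molecules. Then comes a barrier of 38.6 kcal/mol at ωB97M-V/def2-TZVP//B3LYP-D3(BJ)/def2-SVP in the gas phase, in free energy (harmonic, 1 atm), above the separated molecules.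

The soft vibrations can be handled another way. The treatment of low modes after Grimme places each vibration's entropy between that of a harmonic oscillator and that of a free rotor, closer to the rotor the softer the vibration, while zero-point energy and enthalpy stay harmonic. That treatment gives a barrier of 38.8 kcal/mol at ωB97M-V/def2-TZVP//B3LYP-D3(BJ)/def2-SVP in the gas phase, in free energy (low modes after Grimme, 1 atm), above the separated molecules. With the other standard state we have a barrier of 36.7 kcal/mol at ωB97M-V/def2-TZVP//B3LYP-D3(BJ)/def2-SVP in the gas phase, in free energy (harmonic, 1 M), above the separated molecules. Combining both choices, we arrive at a barrier of 36.9 kcal/mol at ωB97M-V/def2-TZVP//B3LYP-D3(BJ)/def2-SVP in the gas phase, in free energy (low modes after Grimme, 1 M), above the separated molecules.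

So far we have counted from the separated molecules. What happens if we start from the complex that the two partners form? From that minimum the calculation has a barrier of 24.2 kcal/mol at ωB97M-V/def2-TZVP//B3LYP-D3(BJ)/def2-SVP in the gas phase, in electronic energy, above the complex of the two partners. For the same start we can also write a barrier of 29.3 kcal/mol at ωB97M-V/def2-TZVP//B3LYP-D3(BJ)/def2-SVP in the gas phase, in free energy (harmonic, 1 atm), above the complex of the two partners. The low-mode treatment gives a barrier of 28.1 kcal/mol at ωB97M-V/def2-TZVP//B3LYP-D3(BJ)/def2-SVP in the gas phase, in free energy (low modes after Grimme, 1 atm), above the complex of the two partners.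

How far apart do the two zeros lie with the smaller basis set?

Counted from the complex of the two partners the barrier in electronic energy at B3LYP-D3(BJ)/def2-SVP in the gas phase is 4.5 kcal/mol higher than counted from the separated molecules. The depth of the complex is no sharp number here: in a double-zeta basis close partners borrow each other's basis functions, and that lowers both the complex and the transition state by a few kcal/mol against the separated molecules.

Where does the step lead?

The calculation shows a -24.3 kcal/mol reaction energy at B3LYP-D3(BJ)/def2-SVP in the gas phase, in electronic energy, between the minima at the two ends of the path.

Our reference level shows a -26.4 kcal/mol reaction energy at ωB97M-V/def2-TZVP//B3LYP-D3(BJ)/def2-SVP in the gas phase, in electronic energy, between the minima at the two ends of the path.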